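The ring in which the bonds change is built from the reacting atoms of `COC(=O)C[N+:6](=[CH2:7])[O-:5].CC[C:8](C)=[CH2:3]>>CC[C@:8]1(C)[CH2:7][N:6](CC(=O)OC)[O:5][CH2:3]1`: at the saddle point it holds five atoms, C7, N6, O5, C3 and C8. On the left, `[CH2:7]=[N+:6]([O-:5])CC(=O)OC` has a methylene end, C7, double-bonded to N6. N6 bears a formal positive charge, and O5, bonded to it, a formal negative charge; a methylene group links N6 to the ester group. The partner `[CH2:3]=[C:8](C)CC` is an alkene: C8 bears a methyl and an ethyl group, and C3 is its methylene end. Two bonds form, C7-C8 and O5-C3. C7-N6 drops to a single bond, and C8-C3 drops to a single bond. The step drawn here, read from left to right, is a 1,3-dipolar cycloaddition of a nitrone to an alkene. The transition state has the exo shape.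

The saddle point and the minima on both sides were optimised at B3LYP-D3(BJ)/def2-SVP in the gas phase. Four further levels enter as single points on those geometries. How high is the barrier at the geometry's own level? What does each single point give for this saddle point? And what becomes of the reaction energy from one level to another?

From here on, unless the sentence names something else, read every energy as electronic energy at B3LYP-D3(BJ)/def2-SVP in the gas phase and every barrier as measured from the separated molecules. The geometry's own level gives the step a barrier that comes to 10.5 kcal/mol above the separated molecules, in electronic energy at B3LYP-D3(BJ)/def2-SVP in the gas phase. The first single point yields a barrier that comes to 18.2 kcal/mol above the separated molecules, in electronic energy at B3LYP/6-31G(d)//B3LYP-D3(BJ)/def2-SVP in the gas phase. The second returns a barrier that comes to 9.4 kcal/mol above the separated molecules, in electronic energy at PBE0-D3(BJ)/def2-SVP//B3LYP-D3(BJ)/def2-SVP in the gas phase. The third brings a barrier that comes to 16.3 kcal/mol above the separated molecules, in electronic energy at ωB97M-V/def2-TZVP//B3LYP-D3(BJ)/def2-SVP in the gas phase. The fourth single point delivers a barrier that comes to 17.6 kcal/mol above the separated molecules, in electronic energy at ωB97X-D/def2-TZVP//B3LYP-D3(BJ)/def2-SVP in the gas phase.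

Now the reaction energies. In the product `CC[C@@:8]1(C)[CH2:3][O:5][N:6](CC(=O)OC)[CH2:7]1`, N6 carries the methylene group of the ester and O5 is bonded to C3, while C8 keeps its methyl and ethyl groups. The geometry's own level gives a reaction energy that comes to -31.6 kcal/mol between the separate, relaxed molecules of the two sides, in electronic energy at B3LYP-D3(BJ)/def2-SVP in the gas phase. The single points follow in the same order, and the first of them yields a reaction energy that comes to -26.7 kcal/mol between the separate, relaxed molecules of the two sides, in electronic energy at B3LYP/6-31G(d)//B3LYP-D3(BJ)/def2-SVP in the gas phase. The second returns a reaction energy that comes to -38.9 kcal/mol between the separate, relaxed molecules of the two sides, in electronic energy at PBE0-D3(BJ)/def2-SVP//B3LYP-D3(BJ)/def2-SVP in the gas phase. The third brings a reaction energy that comes to -35.5 kcal/mol between the separate, relaxed molecules of the two sides, in electronic energy at ωB97M-V/def2-TZVP//B3LYP-D3(BJ)/def2-SVP in the gas phase. The fourth delivers a reaction energy that comes to -32.3 kcal/mol between the separate, relaxed molecules of the two sides, in electronic energy at ωB97X-D/def2-TZVP//B3LYP-D3(BJ)/def2-SVP in the gas phase.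

How far, then, does each single point stand from the geometry's own level on the barrier? For the first single point, set against B3LYP-D3(BJ)/def2-SVP, B3LYP/6-31G(d)//B3LYP-D3(BJ)/def2-SVP raises the barrier, counted from the separated molecules, by 7.7 kcal/mol; both barriers are in electronic energy in the gas phase. For the second, set against B3LYP-D3(BJ)/def2-SVP, PBE0-D3(BJ)/def2-SVP//B3LYP-D3(BJ)/def2-SVP lowers the barrier, counted from the separated molecules, by 1.1 kcal/mol; both barriers are in electronic energy in the gas phase. For the third, set against B3LYP-D3(BJ)/def2-SVP, ωB97M-V/def2-TZVP//B3LYP-D3(BJ)/def2-SVP raises the barrier, counted from the separated molecules, by 5.8 kcal/mol; both barriers are in electronic energy in the gas phase. For the fourth, set against B3LYP-D3(BJ)/def2-SVP, ωB97X-D/def2-TZVP//B3LYP-D3(BJ)/def2-SVP raises the barrier, counted from the separated molecules, by 7.1 kcal/mol; both barriers are in electronic energy in the gas phase.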